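A methyl ester group sits on each of the two reacting carbons in this step: `COC(=O)[CH:1]=[N+:9]=[N-:2].COC(=O)[C:5]#[N:3]>>COC(=O)[C@H:1]1[N:9]=[N:2][N:3]=[C:5]1C(=O)OC`. The step drawn here, read from left to right, is a 1,3-dipolar cycloaddition of a diazo compound to a nitrile. On the left, `COC(=O)[CH:1]=[N+:9]=[N-:2]` is the diazo partner. Its carbon C1 carries one hydrogen and the ester group and is double-bonded to N9, the middle nitrogen, which has the formal plus charge; the end nitrogen N2 has the formal minus charge. The nitrile partner, `COC(=O)[C:5]#[N:3]`, has the other ester group on C5, and C5 is triple-bonded to N3. On the right stands one neutral molecule, `COC(=O)[C@H:1]1[N:9]=[N:2][N:3]=[C:5]1C(=O)OC`, a ring of five atoms in the order C1, N9, N2, N3, C5. Two bonds form, C1-C5 and N2-N3, and they close that ring. C1-N9 drops to a single bond. C5-N3 drops to a double bond. In the product, C1 has four different partners, namely hydrogen, the ester carbon, N9 and C5, and it is drawn as a stereocentre with a defined configuration. C5 has three partners in the ring product: the ester carbon, C1 and N3.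

One set of geometries, optimised at B3LYP-D3(BJ)/def2-SVP, serves both levels; all energies are electronic energies in the gas phase; by reaction energy is meant the difference between the separate, relaxed molecules of the two sides. The reaction energy of this step is -7.3 kcal/mol at B3LYP-D3(BJ)/def2-SVP, -2.7 kcal/mol at B3LYP-D3(BJ)/def2-TZVP; the shift is +4.6 kcal/mol. In this class, with 63 steps counted, the same change of level shifts the reaction energy by +4.6 kcal/mol in the median, by +3.6 kcal/mol to +6.5 kcal/mol in eight of ten; among those counted, this step lies inside that span. For a further step of this class, add 4.6 kcal/mol to its reaction energy at B3LYP-D3(BJ)/def2-SVP to estimate the one at B3LYP-D3(BJ)/def2-TZVP, with a margin of 1.9 kcal/mol, as far as that span reaches from the median; what the margin covers is the shift's spread among the counted steps, not the error of either level. On this step -7.3 kcal/mol plus 4.6 kcal/mol gives -2.7 kcal/mol, which is the value computed at B3LYP-D3(BJ)/def2-TZVP to the tenth. On the same geometries the more reliable ωB97M-V/def2-TZVP gives this step a reaction energy of -10.9 kcal/mol.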